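Note to self, one step to keep straight. Groups at the reacting atoms, as drawn: the ketene `O=[C:4]=[C:6](F)F` has two fluorines on C6 and its oxygen on C4, and the alkyne `C[Si](C)(C)[C:1]#[C:9]S(C)(=O)=O` has a trimethylsilyl group on C1 and a methylsulfonyl group on C9. The product side is one molecule, `C[Si](C)(C)[C:1]1=[C:9](S(C)(=O)=O)[C:4](=O)[C:6]1(F)F`. The step drawn here, read from left to right, is a [2+2] cycloaddition of a ketene with an alkyne to a cyclobutenone. A second start with the sulfonyl group turned by a quarter turn about its bond to the alkyne carbon led to another saddle point, higher in electronic energy (b3lyp-d3bj with def2-svp), so the saddle point given here is the lower of the two found, and its barrier is not shown to be the lowest.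

Start with the partners. In the ketene two double bonds meet at C4, and one of them is C6-C4. The alkyne's triple bond is C9-C1, and neither of its ends carries a hydrogen. All three structures are neutral, with no formal charges anywhere. The two partners make up the whole reactant side, and the product holds every atom of both.

Each partner has two unlike ends, which allows two pairings of ends, and the drawing shows one of them. C6-C1 and C4-C9 are the new bonds: two bonds form, and no bond breaks outright. C6-C4 drops to a single bond. C9-C1 goes from a triple bond to a double bond. Counting neighbours, C6 goes from three to four, C4 from two to three, and C1 and C9 each from two to three. The product has one four-membered ring, all carbon. The silyl and sulfonyl groups sit on the two ends of its double bond, and the carbonyl carbon is bonded to the sulfonyl end.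

The class is one in which two molecules become one; both reaction energies are taken between the separate, relaxed molecules of the two sides, the reactant side's energy being taken off the product side's; everything here is at B3LYP-D3(BJ)/def2-SVP in the gas phase, the geometries and harmonic frequencies too. For this step the calculation gives a reaction energy of -77.0 kcal/mol in electronic energy and of -73.5 kcal/mol with zero-point energy: its correction is +3.5 kcal/mol. Zero-point energy is what vibrations hold even at absolute zero, and the correction is its change from the reactant side to the product side; where two molecules join, part of their translation and rotation turns into new vibrations, which add to the product side's zero-point energy. Taking every class together, over 30,156 computed steps in which two molecules become one, none larger than 28 non-hydrogen atoms, the corrections have their median at +4.5 kcal/mol; +3.4 kcal/mol to +5.6 kcal/mol holds four in five; for a step whose class is not counted, that gives the rule by the count of molecules: electronic reaction energy plus 4.5 kcal/mol, margin 1.1 kcal/mol. That margin comes from the classes counted, most of them cycloadditions, and holds less often outside them. Among 108 counted steps of this class the median correction is +3.9 kcal/mol; +3.4 kcal/mol to +5.1 kcal/mol holds four in five; this step lies inside that range. To estimate the reaction energy with zero-point energy of a further step of this class, add 3.9 kcal/mol to its electronic reaction energy and allow a margin of 1.2 kcal/mol, that range's farthest reach from its median, which covers at least four in five of the counted steps; neither margin says how accurate a reaction energy is at this level: each measures the spread of the correction. For this step the count of molecules alone leads to -72.5 kcal/mol, the calculation to -73.5 kcal/mol: a gap of 1.0 kcal/mol, inside the count's margin of 1.1 kcal/mol. The class's rule, worked likewise: -77.0 kcal/mol plus 3.9 kcal/mol gives -73.1 kcal/mol, and that lies 0.4 kcal/mol from the computed -73.5 kcal/mol, inside the class's margin of 1.2 kcal/mol; here the class's rule comes nearer.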